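Let us start with what is drawn. Partner A is `CC(C)[C:4]#[N+:3][O-:1]`, which bears O1, N3 and C4, and partner B is `C/[CH:2]=[CH:6]/SC`, which bears C2 and C6. On the first molecule an isopropyl group sits on C4, and the three reacting atoms stand in a row, with a formal positive charge on N3 and a formal negative charge on O1. On the second molecule C6 carries the methylthio group and C2 carries a methyl group, the two on opposite sides of the double bond. The product is a five-membered ring, `CS[C@@H:6]1[O:1][N:3]=[C:4](C(C)C)[C@H:2]1C`. To get there C4-C2 forms and O1-C6 forms. C2-C6 drops to a single bond, and N3-C4 drops from a triple to a double bond. The sulfur-bearing carbon ends up next to oxygen.

What would one say with nothing but these drawings? The forecaster reasoned that the sulfur should make C2 the more nucleophilic end of the alkene. It reasoned that C2 would pair with the carbon end of the other molecule, so the carbon-carbon bond should run ahead of the carbon-oxygen bond. The forecaster thought that sulfur could stabilise a partial positive charge on C6, so the oxygen attack could lag. The carbon-carbon contact was therefore expected to be the shorter of the two at the saddle point. For the barrier, the forecaster reasoned that the isopropyl group and the double substitution of the alkene should cost something, while the sulfur would help.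

Now the geometry. In the five-atom ring of reacting atoms, the optimised saddle point has lengths of 2.14 Å for C4-C2 and 2.49 Å for O1-C6 at the transition state. For the carbon-carbon contact, the forecast of 2.22 Å for C4-C2 was 0.08 Å too long, which counts as a hit. The forecast of 2.45 Å for O1-C6 was 0.04 Å too short, which counts as a hit.

How far has each bond come? A word on definitions: the charges are IAO charges and the bond orders are of Wiberg's kind, in the IAO basis, at B3LYP-D3(BJ)/def2-SVP. In these terms C4-C2 stands at 33% of its change in bond order at the transition state, and O1-C6 stands at 19% of its change in bond order. As for which of the two is further, the blind forecast that C4-C2 would be further along than O1-C6 at the transition state has the numbers leaning in its favour: they put C4-C2 ahead, though not by enough on every measure for a firm call. Following the whole path we see that along the path C4-C2 changes before O1-C6, and the path has a single stage.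

Which partner pays for bending into shape? We need a convention before any energy goes on the board: energies are given in electronic energy at ωB97X-D/def2-TZVP//B3LYP-D3(BJ)/def2-SVP in the gas phase, unless something else is named, and a barrier is counted from the separated molecules. In the calculation, the electronic distortion energy of partner A at B3LYP-D3(BJ)/def2-SVP in the gas phase, 19.0 kcal/mol, is larger than that of partner B, 5.2 kcal/mol.

How high is the climb, then? We find a 14.1 kcal/mol barrier in electronic energy above the separated molecules at ωB97X-D/def2-TZVP//B3LYP-D3(BJ)/def2-SVP in the gas phase. On this height, the blind forecast of 11.0 kcal/mol for the barrier in electronic energy above the separated molecules at ωB97X-D/def2-TZVP//B3LYP-D3(BJ)/def2-SVP in the gas phase was 3.1 kcal/mol too low. And where does the step end? The ring closure arrives at a reaction energy of -44.7 kcal/mol in electronic energy between the separate, relaxed molecules of the two sides at ωB97X-D/def2-TZVP//B3LYP-D3(BJ)/def2-SVP in the gas phase.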